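Look first at what sits on the reacting atoms. On the left you have benzenesulfonyl azide, `O=S(=O)(c1ccccc1)[N:8]=[N+:5]=[N-:7]`: N8 carries the sulfur, and that sulfur holds two oxygens and a phenyl ring, while N7 is the open end of the azide, with no substituent. Beside it stands vinyl acetate, `CC(=O)O[CH:4]=[CH2:1]`: C4 carries one hydrogen and the acetate oxygen, which is bonded to a carbonyl carbon with a methyl group, and C1 is a methylene end. On the right stands one molecule, `CC(=O)O[C@H:4]1[N:7]=[N:5][N:8](S(=O)(=O)c2ccccc2)[CH2:1]1`.

The step drawn here, read from left to right, is a 1,3-dipolar cycloaddition of an azide to an alkene.

What is new on the product side? Two bonds form: N8-C1 joins the nitrogen that bears the sulfonyl group to the methylene end, and N7-C4 joins the open end of the azide to the carbon that bears the acetate oxygen. Which bonds are gone? No pair of atoms comes apart, but C1-C4 drops to a single bond, and N8-N5 drops to a single bond. How large is the new ring? Count it: C4, N7, N5, N8 and C1 make five atoms, three of them nitrogen. Where are the formal charges? In the azide, N5 bears a plus and N7 a minus; the product, as drawn, has no formal charge on any atom. What does C4 look like now? It has four different neighbours, namely its hydrogen, the acetate oxygen, N7 and C1, and the product is drawn with one configuration at that centre.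

A reaction energy is the difference between the separate, relaxed molecules of the two sides; the energies are electronic, in the gas phase; the geometries come from B3LYP-D3(BJ)/def2-SVP and stay the same at both levels.

At B3LYP-D3(BJ)/def2-SVP this step's reaction energy is -27.3 kcal/mol; at B3LYP-D3(BJ)/def2-TZVP it is -19.6 kcal/mol: the reaction energy shifts by +7.7 kcal/mol.

Within the class, over 636 counted steps, the median shift is +6.8 kcal/mol and eight of ten fall between +6.1 kcal/mol and +8.1 kcal/mol; this step, one of those counted, lies inside that span.

For a further step of this class, add 6.8 kcal/mol to its reaction energy at B3LYP-D3(BJ)/def2-SVP to estimate the one at B3LYP-D3(BJ)/def2-TZVP, with a margin of 1.3 kcal/mol, as far as that span reaches from the median; what the margin covers is the shift's spread among the counted steps, not the error of either level.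

Applied to this step, the rule turns -27.3 kcal/mol into -20.5 kcal/mol (plus 6.8 kcal/mol); the value computed at B3LYP-D3(BJ)/def2-TZVP is -19.6 kcal/mol; the difference, 0.9 kcal/mol, is inside the margin. With the geometries unchanged, a better level, ωB97M-V/def2-TZVP, gives this step a reaction energy of -29.6 kcal/mol.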